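Let us put both reactants on the board and read them as drawn. The methyl member is `C[C:8](=[CH:6]/N)/[C:3](N)=[CH:2]\C`, the hydrogen member is `C/[CH:2]=[C:3](N)\[CH:8]=[CH:6]/N`. Each is a chain of four carbons, C2, C3, C8 and C6, drawn with a double bond at either side and a single bond in the middle. C2 bears a methyl group and a hydrogen. C3 bears an amino group. C6 bears an amino group and a hydrogen. The one position that varies is C8, which bears a methyl group in one member and a hydrogen in the other.

What has to change is plain from the products, `C[C:8]1=[C:3](N)[CH:2](C)[CH:6]1N` and `C[C@@H:2]1[C@@H:6](N)[CH:8]=[C:3]1N`. C6-C2 forms, and a carbon ring of four closes. C3-C2 drops to a single bond, C8-C6 drops to a single bond, and C3-C8 rises to a double bond. We note where the varied group sits. C8 is no partner in the new bond; it is the neighbour of C6, and it takes part in two of the bonds that change their order.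

What would one say with the structures alone in hand? The forecaster reasoned that a methyl group on C8 would touch the bond-forming atoms only indirectly. It reasoned that the middle bond should be gaining double-bond character at the transition state, so that the methyl group would stabilise the transition state somewhat more than the open reactant. The forecaster argued further that the amino group on C3 and the methyl group on C8 would push the open reactant out of conjugation, while the transition state should hardly feel this. The forecaster expected both effects to be small, and it expected the methyl member to have the lower barrier by a small margin.

Before any energy goes on the board, our convention: energies are given in electronic energy at B3LYP-D3/TZVP in the gas phase, unless something else is named, and a barrier is counted from the reactant as the data set optimised it on its own. The energies are the RGD1 data set's own, at B3LYP-D3/TZVP; the set assigned each saddle point to its reaction with a trained classifier and reports no path followed from any of them at a DFT level; bond orders and charges are ours, at B3LYP-D3(BJ)/def2-SVP on the data set's geometries. On which member has which barrier: the blind forecast that the methyl member would have the lower barrier holds: the barrier in electronic energy at B3LYP-D3/TZVP in the gas phase (above the reactant as the data set optimised it on its own) for the methyl member, 49.7 kcal/mol, is lower than that for the hydrogen member, 54.0 kcal/mol. Set side by side, the barrier in electronic energy at B3LYP-D3/TZVP in the gas phase (above the reactant as the data set optimised it on its own) of the methyl member lies 4.3 kcal/mol below that of the hydrogen member. As for the size of that gap, the blind forecast of 1.5 kcal/mol for the gap by which the methyl member would lie below the other, both barriers taken in electronic energy at B3LYP-D3/TZVP in the gas phase (above the reactant as the data set optimised it on its own), came out 2.8 kcal/mol too small.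

Now we look at the two saddle points, where the reacting atoms form a ring of four atoms. For what follows, by bond order is meant the Wiberg bond order in the IAO basis, by charge the IAO charge, at B3LYP-D3(BJ)/def2-SVP on the data set's geometries. Around the new bond, the two members are about the same in the C6-C2 distance, the charge on C2 and the charge on C6, all at the transition state. On the position of each saddle point between its two sides, the transition state is central in both members. That leaves the product side of the step, where the reaction energy in electronic energy at B3LYP-D3/TZVP in the gas phase (between the molecules of the two sides, each as the data set optimised it on its own) for the hydrogen member, 15.7 kcal/mol, is higher than that for the methyl member, 10.7 kcal/mol.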